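The first thought on seeing the structures would go to the five-membered ring on the left of this arrow. The reaction is `COc1ccc([C@@H:6](C)[c:7]2[n:5][o:8][c:9](=O)[o:4]2)cc1>>COc1ccc([C@@H:6](C)[N:5]=[C:7]=[O:4])cc1.O=[C:9]=[O:8]`. The step drawn here, read from left to right, is a loss of carbon dioxide from a dioxazolone to an isocyanate (the Lossen type). The ring holds C7, N5, O8, C9 and O4, and C9 also carries a carbonyl oxygen. Outside the ring, C7 bears C6, and C6 bears a hydrogen, a methyl group and a para-methoxyphenyl ring. Four bonds change as drawn: C6-N5 forms, while C6-C7, N5-O8 and C9-O4 break. C9 leaves with O8 and its carbonyl oxygen as carbon dioxide. C7 stays with N5 and O4 as the carbon of the isocyanate. In the drawn product, C7-O4 rises to a double bond, and O8-C9 rises to a double bond in the carbon dioxide.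

The forecaster reasoned that nitrogen would grow electron-deficient as N5-O8 stretched. It pictured C6 sliding across from C7 to N5 over a three-membered bridging arrangement. That bridge should place C6 roughly between C7 and N5. The forecaster expected a transition state near the middle of the path in terms of the migrating bond. At that point C6-C7 should be stretched well beyond a normal single bond, and C6-N5 should still be long but clearly bonding. The forecaster argued that the methoxy group should feed electron density through the ring onto the benzylic position. An electron-rich migrating group should lower the barrier, and the release of very stable carbon dioxide should lower it as well. The forecaster judged the barrier to be that of a ring able to fragment on heating yet stable at room temperature.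

The geometry comes next, beginning with the bond from C6 to the ring. The optimised reactant has a C6-C7 distance of 1.49 Å at the reactant end of the path, and the saddle point has a C6-C7 distance of 1.59 Å at the transition state. The forecast of 1.85 Å for C6-C7 came out 0.26 Å too long. The new bond is best read from the other side of the path. The isocyanate holds a C6-N5 distance of 1.46 Å at the product end of the path, and the saddle point holds a C6-N5 distance of 2.25 Å at the transition state. For the bond to nitrogen, the forecast of 2.15 Å for C6-N5 came out 0.10 Å too short, which counts as a hit. Two ring bonds remain to be examined. The ring starts with an N5-O8 distance of 1.41 Å at the reactant end of the path and a C9-O4 distance of 1.39 Å. The saddle point then has an N5-O8 distance of 1.95 Å at the transition state and a C9-O4 distance of 2.09 Å.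

Distances alone give no common scale for bonds of different kinds, and the next measure supplies one. The charges are IAO charges and the bond orders are of Wiberg's kind, in the IAO basis, at B3LYP-D3(BJ)/def2-SVP. The two ring bonds that break show a bond order of 0.34 for N5-O8 at the transition state and a bond order of 0.22 for C9-O4. The calculation has a bond order of 0.78 for C6-C7 and a bond order of 0.12 for C6-N5 for the two bonds at C6. The ring bonds that end as carbon-oxygen double bonds stand at a bond order of 1.48 for C7-O4 and a bond order of 1.67 for O8-C9. Measured against the two ends of the path, N5-O8 has made 65% of its change in bond order, and C9-O4 has made 78% of its change in bond order. At C6, C6-C7 has made 21% of its change in bond order, and C6-N5 has made 12% of its change in bond order. In terms of the migrating bond alone, the transition state lies earlier than the forecaster expected. The four forming and breaking bonds have made 44% of their change in bond order on average, with a synchronicity of 0.58 at the transition state. The blind forecast that the transition state would be central holds: this is a central transition state.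

The motion through this point can be read from its vibration. The saddle point carries a single imaginary frequency of 437i cm-1. N5-O8 makes up 45% of the stretching of the four forming and breaking bonds in the imaginary mode, and C9-O4 makes up 41% of the stretching of the four forming and breaking bonds in the imaginary mode. For the two bonds at C6, C6-C7 makes up 5% of the stretching of the four forming and breaking bonds in the imaginary mode, and C6-N5 makes up 9% of the stretching of the four forming and breaking bonds in the imaginary mode. The path runs in one stage. Along the path N5-O8 changes before C6-N5, and along the path C6-C7 lags behind C9-O4. The two ring oxygens hold -0.30 e on O4 at the reactant end of the path and -0.22 e on O8. The saddle point has -0.48 e on O4 at the transition state and -0.31 e on O8.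

The energy of the step is the remaining question. The level is ωB97M-V/def2-TZVP//B3LYP-D3(BJ)/def2-SVP in the gas phase and the energies are given in free energy (harmonic, 1 M), unless something else is named; a barrier is counted from the minimum at the reactant end of the path. The step as a whole comes with a reaction energy in free energy (harmonic, 1 M) between the minima at the two ends of the path at ωB97M-V/def2-TZVP//B3LYP-D3(BJ)/def2-SVP in the gas phase that comes to -47.1 kcal/mol. Reaching the saddle point takes a barrier in free energy (harmonic, 1 M) above the minimum at the reactant end of the path at ωB97M-V/def2-TZVP//B3LYP-D3(BJ)/def2-SVP in the gas phase that comes to 37.0 kcal/mol. The blind forecast of 31.0 kcal/mol for the barrier in free energy (harmonic, 1 M) above the minimum at the reactant end of the path at ωB97M-V/def2-TZVP//B3LYP-D3(BJ)/def2-SVP in the gas phase came out 6.0 kcal/mol too low.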